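`CC(=O)[C@@H:7]([O:6][C:4](C)=[O:5])[CH2:8]c1ccccc1`

An acetyl group and an acetate oxygen sit on one carbon, C7, and the neighbouring carbon, C8, is a methylene carrying a phenyl ring, as the reaction shows: `CC(=O)[C@@H:7]([O:6][C:4](C)=[O:5])[CH2:8]c1ccccc1>>C[C:4]([OH:5])=[O:6].CC(=O)/[CH:7]=[CH:8]/c1ccccc1`. The step drawn here, read from left to right, is an ester pyrolysis (syn elimination of an acid from a carboxylic or carbonic ester).

The left side is a single molecule, `C[C:4](=[O:5])[O:6][C@@H:7]([CH2:8]c1ccccc1)C(C)=O`, an acetate ester that also contains a ketone. C7 is a stereocentre as drawn. In the ester group, O6 is the oxygen linking C7 to the carbonyl carbon C4, and O5 is the carbonyl oxygen on C4. H8 is one of the two hydrogens on C8.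

The right side holds two molecules. One is acetic acid, `CC(=O)O`, made up of the acetate part of the ester plus H8. The other is the enone `CC(=O)/[CH:7]=[CH:8]/c1ccccc1`, with the acetyl and phenyl groups drawn trans across the new double bond, and C7 is no longer a stereocentre.

One new bond appears, H8-O5, which gives the acid its hydroxyl group. Two bonds are gone: H8-C8 and C7-O6. C8-C7 rises to a double bond. O6-C4 also rises to a double bond, and C4-O5 drops to a single bond. The two oxygens of the acetate part trade places: O6, the linking oxygen in the ester, is the carbonyl oxygen of the acid, and O5, the carbonyl oxygen in the ester, is the hydroxyl oxygen. At the transition state the reacting atoms H8, O5, C4, O6, C7 and C8 form a ring of six atoms.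

Both reaction energies are differences between the separate, relaxed molecules of the two sides, product side less reactant side; the level is B3LYP-D3(BJ)/def2-SVP in the gas phase, for geometries and harmonic frequencies too; in this class one molecule becomes two; each species counts as an ideal gas at 1 atm, 298.15 K. This step's reaction energy: 14.4 kcal/mol in electronic energy, -0.1 kcal/mol in free energy; the correction is -14.5 kcal/mol. The entropy term alone comes to -12.6 kcal/mol: two molecules move and turn freely where one did, and what was vibration is now free motion; beside the entropy term stands -1.9 kcal/mol of zero-point energy and thermal enthalpy. Class aside, over 8,144 computed steps in which one molecule becomes two, none larger than 24 non-hydrogen atoms, -15.1 kcal/mol is the median correction, and from -17.1 kcal/mol to -13.3 kcal/mol lie four in five; for a step whose class is not counted, that gives: electronic reaction energy less 15.1 kcal/mol, margin 2.0 kcal/mol. The margin is too narrow for some kinds of splitting, though, which take off about 18 kcal/mol. -14.9 kcal/mol is the median correction of 226 counted steps of this one class; four in five of them lie from -15.9 kcal/mol to -14.0 kcal/mol; the step told here stands inside that range. For a further step of the class: take 14.9 kcal/mol off its electronic reaction energy to obtain the one in free energy; margin 1.0 kcal/mol (how far that range reaches from its median); the margins told here describe the correction's spread, not the reaction energy's accuracy. Here the rule by the count of molecules yields -0.7 kcal/mol and the calculation -0.1 kcal/mol: a gap of 0.6 kcal/mol, inside that rule's margin of 2.0 kcal/mol. By the class's rule the estimate is 14.4 kcal/mol less 14.9 kcal/mol, or -0.5 kcal/mol: a gap of 0.4 kcal/mol to the computed -0.1 kcal/mol, inside that rule's margin of 1.0 kcal/mol; the nearer estimate is the class's.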